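Two bonds have to be broken in `Fc1cccc([C@@H:8]2[CH2:3][C@@H:7]3[CH:4]=[CH:5][C@H:1]2[CH:11]=[CH:9]3)c1>>Fc1cccc([CH:8]=[CH2:3])c1.[cH:7]1[cH:4][cH:5][cH:1][cH:11][cH:9]1`, C7-C3 and C1-C8, and none has to be made between atoms that stand apart in the reactant.

The step drawn here, read from left to right, is a retro-Diels-Alder loss of an alkene from a bicyclooctadiene to an arene.

The reactant `Fc1cccc([C@@H:8]2[CH2:3][C@H:7]3[CH:9]=[CH:11][C@@H:1]2[CH:5]=[CH:4]3)c1` is built on two bridgehead carbons, C1 and C7, joined by three bridges of two carbons each: C8 and C3 in the saturated bridge, C5 and C4 in one unsaturated bridge, C11 and C9 in the other. Any two of these bridges close a six-membered ring with the bridgeheads. The two alkene double bonds of the reactant are C4-C5 and C11-C9.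

Cutting C7-C3 and C1-C8 removes the saturated bridge whole. The unit that leaves is made of C8 and C3; C8-C3 rises to a double bond, and this unit is `[CH2:3]=[CH:8]c1cccc(F)c1`, with C8 as the carbon bearing the ring and C3 as a terminal methylene. The ring that stays is made of C1, C5, C4, C7, C9 and C11, and it is `[cH:7]1[cH:4][cH:5][cH:1][cH:11][cH:9]1`. In that ring, C7-C4, C7-C9, C5-C1 and C1-C11, all drawn as single bonds in the reactant, gain double-bond character. C4-C5 and C11-C9, drawn as double bonds in the reactant, become ring bonds of the same kind as those four.

The groups at the reacting atoms can be read off the drawing. C8 carries a fluorophenyl group and one hydrogen, and the fluorine stands on the ring carbon meta to the one joined to C8. C3, the other carbon of the leaving unit, is a methylene with two hydrogens and no substituent. C1 and C7 each carry one hydrogen; C1 is the bridgehead next to the aryl-bearing C8, and C7 is the bridgehead next to the methylene C3. C4, C5, C9 and C11 each carry one hydrogen, and no group other than hydrogen stands on any atom of the ring that stays. The two breaking bonds therefore differ as drawn: C1-C8 ends at the carbon with the aryl group, C7-C3 at the methylene. The fluorophenyl group departs with the alkene, and none of its atoms has a bond among those that change.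

Energies are electronic, at B3LYP-D3(BJ)/def2-SVP in the gas phase, counted from the minimum at the reactant end of the path; how far a bond has come means the share made of its change in Wiberg bond order between the path's two ends.

The step has a barrier of 23.4 kcal/mol and a reaction energy of -13.8 kcal/mol.

The saddle point in numbers: C7-C3 1.94 Å (bond order 0.57) and C1-C8 2.27 Å (bond order 0.38).

50%: so far, on the mean, the two breaking bonds have come at the saddle point; over 43 steps of the class, computed alike, the median is 50%, and the middle eight tenths run from 49% to 50%: this step lies at the upper edge of that span.

Up to a reaction energy of -10.3 kcal/mol, their median, these steps make up the more downhill half, with saddle points at a median of 49%; the other half at 50%: in this class the two halves do not part clearly; this step is of the more downhill half.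

Beside two other classes computed alike, from the most downhill on, each with its median reaction energy and the median of how far the bonds have come at its saddle points: an epoxidation of an alkene by a peracid (the Prilezhaev reaction), 120 steps: -52.6 kcal/mol, 28%; this step's class, 43 steps: -10.3 kcal/mol, 50%; a 1,3-dipolar cycloaddition of nitrous oxide to an alkene, 71 steps: +0.9 kcal/mol, 42%. On the same geometries the more reliable ωB97M-V/def2-TZVP gives this step a barrier of 31.6 kcal/mol and a reaction energy of -7.1 kcal/mol. At ωB97M-V/def2-TZVP the median reaction energy for this step's class would be about -5 kcal/mol in place of -10.3 kcal/mol. At ωB97M-V/def2-TZVP the median reaction energy for the 1,3-dipolar cycloaddition of nitrous oxide to an alkene would be about -5 kcal/mol in place of +0.9 kcal/mol, so over half of the steps counted for it are downhill, not uphill.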